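Let us take the bonds to be made and broken straight from the drawing: `COC(=O)C[N+:7](=[CH2:8])[C-:6](C#N)[C:9](C)=[O:5]>>COC(=O)C[N:7]1[CH2:8][O:5][C:9](C)=[C:6]1C#N`. One bond forms, C8-O5, and the drawing breaks none. As drawn, from left to right, this step is a ring closure of an acyl azomethine ylide to a 4-oxazoline. On the left, N7 carries the formal positive charge and is doubly bonded to the methylene end C8, while C6 carries the formal negative charge, the cyano group and the acetyl group whose oxygen is O5. On the right, both charges are gone. The product holds a ring of five atoms. In the same step, N7-C8 drops to a single bond, C9-O5 drops to a single bond, and C6-C9 rises to a double bond.

Now the questions for the board. How high is the barrier of this closure? From which point do we count it? How far does the number move when we keep the structures and change the level of theory? And what does a continuum medium do to it?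

Before any energy, we agree on our terms. The setting, unless another is named: electronic energy, ωB97M-V/def2-TZVP//B3LYP-D3(BJ)/def2-SVP, the gas phase, with a barrier measured from the reactant at its lowest located minimum. The closure faces a 7.2 kcal/mol barrier above the reactant at its lowest located minimum, in electronic energy at ωB97M-V/def2-TZVP//B3LYP-D3(BJ)/def2-SVP in the gas phase.

Our next question is the zero. The minimum at the reactant end of the path is a starting point of its own. Counting from it, we write down a 6.4 kcal/mol barrier above the minimum at the reactant end of the path, in electronic energy at ωB97M-V/def2-TZVP//B3LYP-D3(BJ)/def2-SVP in the gas phase.

Next we leave every structure alone and change only the energy method. With the saddle point and the minima on both sides kept as optimised at B3LYP-D3(BJ)/def2-SVP, the barrier in electronic energy above the reactant at its lowest located minimum in the gas phase comes to 8.0 kcal/mol at B3LYP-D3(BJ)/def2-SVP, 8.3 kcal/mol at B3LYP/6-31G(d), 8.6 kcal/mol at M06-2X/6-31G(d) and 7.2 kcal/mol at ωB97M-V/def2-TZVP. Now we hold two of these levels against the one that made the geometries. Set against B3LYP-D3(BJ)/def2-SVP, B3LYP/6-31G(d)//B3LYP-D3(BJ)/def2-SVP moves the barrier, counted from the reactant at its lowest located minimum, by 0.3 kcal/mol: the two values count as about the same; both barriers are in electronic energy in the gas phase. The second comparison runs the same way. Set against B3LYP-D3(BJ)/def2-SVP, M06-2X/6-31G(d)//B3LYP-D3(BJ)/def2-SVP moves the barrier, counted from the reactant at its lowest located minimum, by 0.6 kcal/mol: the two values count as about the same; both barriers are in electronic energy in the gas phase.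

Last comes the medium, in three continuum settings. At B3LYP-D3(BJ)/def2-SVP, in electronic energy, a conductor-like polarizable continuum model of toluene in place of the gas phase moves the barrier, counted from the reactant at its lowest located minimum, by 0.4 kcal/mol: the two values count as about the same. We keep the solvent and change the model. At B3LYP-D3(BJ)/def2-SVP, in electronic energy, the SMD (solvation model based on density) continuum model of toluene in place of the gas phase moves the barrier, counted from the reactant at its lowest located minimum, by 0.2 kcal/mol: the two values count as about the same. The remaining setting changes the solvent. At B3LYP-D3(BJ)/def2-SVP, in electronic energy, the SMD (solvation model based on density) continuum model of acetonitrile in place of the gas phase moves the barrier, counted from the reactant at its lowest located minimum, by 0.7 kcal/mol: the two values count as about the same.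

Now to where the step leads. The closure ends with a reaction energy that comes to -5.9 kcal/mol between the minima at the two ends of the path, in electronic energy at B3LYP-D3(BJ)/def2-SVP in the gas phase. We also write down a reaction energy that comes to -11.9 kcal/mol between the minima at the two ends of the path, in electronic energy at ωB97M-V/def2-TZVP//B3LYP-D3(BJ)/def2-SVP in the gas phase.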